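Look at the drawing first: `Fc1c(F)c(F)c([N:8]=[N+:6]=[N-:2])c(F)c1F.C[C:3](CC#N)=[CH2:9]>>C[C@:3]1(CC#N)[N:8](c2c(F)c(F)c(F)c(F)c2F)[N:6]=[N:2][CH2:9]1`. N8 carries a benzene ring with five fluorines on it, and N2 is the bare end of the azide. On the alkene, C3 bears a methyl group and a cyanomethyl group, while C9 is a plain methylene end. N8-C3 forms, N2-C9 forms, and C3-C9 and N6-N8 each drop to a single bond. The product has a ring of five atoms: N8, N6, N2, C9 and C3.

The step drawn here, read from left to right, is a 1,3-dipolar cycloaddition of an azide to an alkene.

Anyone planning this step wants one number for its barrier. Which number is that, in which kind of energy, and where does the count start? For what comes next, energies are given in electronic energy at ωB97M-V/def2-TZVP//B3LYP-D3(BJ)/def2-SVP in the gas phase and a barrier is counted from the separated molecules, unless something else is named.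

The calculation puts the step at a barrier of 16.9 kcal/mol above the separated molecules, in electronic energy at ωB97M-V/def2-TZVP//B3LYP-D3(BJ)/def2-SVP in the gas phase. With zero-point energy included, the same saddle point has a barrier of 18.1 kcal/mol above the separated molecules, in electronic energy with zero-point energy at ωB97M-V/def2-TZVP//B3LYP-D3(BJ)/def2-SVP in the gas phase.

The enthalpy of activation is the heat it takes to bring the starting molecules up to the saddle point, with their vibrational energy included. For this pair, that quantity appears as a barrier of 17.5 kcal/mol above the separated molecules, in enthalpy at ωB97M-V/def2-TZVP//B3LYP-D3(BJ)/def2-SVP in the gas phase.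

What does the saddle point look like on the free-energy scale? Here the step shows a barrier of 31.8 kcal/mol above the separated molecules, in free energy (harmonic, 1 atm) at ωB97M-V/def2-TZVP//B3LYP-D3(BJ)/def2-SVP in the gas phase. Treating the low modes after Grimme, it shows a barrier of 32.7 kcal/mol above the separated molecules, in free energy (low modes after Grimme, 1 atm) at ωB97M-V/def2-TZVP//B3LYP-D3(BJ)/def2-SVP in the gas phase. Next comes the standard state, and the harmonic treatment then gives a barrier of 29.9 kcal/mol above the separated molecules, in free energy (harmonic, 1 M) at ωB97M-V/def2-TZVP//B3LYP-D3(BJ)/def2-SVP in the gas phase. The Grimme treatment at that standard state gives a barrier of 30.8 kcal/mol above the separated molecules, in free energy (low modes after Grimme, 1 M) at ωB97M-V/def2-TZVP//B3LYP-D3(BJ)/def2-SVP in the gas phase.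

All of these start from the separated molecules. The reactant end of the path offers another zero, the complex that the two partners form. Counted from that complex, the step has a barrier of 25.8 kcal/mol above the complex of the two partners, in electronic energy at ωB97M-V/def2-TZVP//B3LYP-D3(BJ)/def2-SVP in the gas phase. The same zero also gives a barrier of 27.1 kcal/mol above the complex of the two partners, in free energy (low modes after Grimme, 1 atm) at ωB97M-V/def2-TZVP//B3LYP-D3(BJ)/def2-SVP in the gas phase. Counted from the complex of the two partners the barrier in electronic energy at B3LYP-D3(BJ)/def2-SVP in the gas phase is 11.4 kcal/mol higher than counted from the separated molecules. The depth of the complex is no sharp number here: in a double-zeta basis close partners borrow each other's basis functions, and that lowers both the complex and the transition state by a few kcal/mol against the separated molecules.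

Where does the step lead once the ring has closed?

The step has a -14.1 kcal/mol reaction energy between the minima at the two ends of the path, in electronic energy at B3LYP-D3(BJ)/def2-SVP in the gas phase.

It also has a -19.5 kcal/mol reaction energy between the minima at the two ends of the path, in electronic energy at ωB97M-V/def2-TZVP//B3LYP-D3(BJ)/def2-SVP in the gas phase.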